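Right, take the left-hand side of this reaction with me: `Fc1ccc(/[CH:5]=[CH:3]/[CH2:7][Si:2](F)(F)F)cc1>>Fc1ccc([C@@H:5]([CH:3]=[CH2:7])[Si:2](F)(F)F)cc1`. C5 carries the aromatic ring, which has a fluorine para to the chain, and one hydrogen. C5 is double-bonded to C3, and C3 is joined to C7, a methylene carbon. On C7 sits Si2 with its three fluorines. Now the right-hand side: Si2 stands on C5, next to the ring, and C3 and C7 make up a vinyl group on that same carbon. As drawn, from left to right, this step is a 1,3-silyl shift of an allylsilane.

What has to change? Si2-C5 forms and Si2-C7 breaks, while C3-C5 drops to a single bond and C7-C3 rises to a double bond. So what do you want to know? How high is the saddle point between these two minima? Which number do you quote as its barrier, when one saddle point can carry several? And where does the path end?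

Fix the convention now: unless something else is named, an energy here is an electronic energy at ωB97M-V/def2-TZVP on geometries from B3LYP-D3(BJ)/def2-SVP in the gas phase and a barrier is counted from the reactant at its lowest located minimum. How high, then? The saddle point carries a 47.8 kcal/mol barrier at ωB97M-V/def2-TZVP//B3LYP-D3(BJ)/def2-SVP in the gas phase, in electronic energy, above the reactant at its lowest located minimum.

Is that the one number you can quote? Keep the same geometries and swap the level of theory. Side by side, the barrier in electronic energy above the reactant at its lowest located minimum in the gas phase, always with the saddle point and the minima on both sides as optimised at B3LYP-D3(BJ)/def2-SVP, comes to 47.5 kcal/mol at B3LYP-D3(BJ)/def2-SVP, 43.9 kcal/mol at PBE0-D3(BJ)/def2-SVP, 45.7 kcal/mol at PBE0-D3(BJ)/def2-TZVP and 47.8 kcal/mol at ωB97M-V/def2-TZVP.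

Now measure each swap against the level that produced the geometries. How large is the first shift? In electronic energy in the gas phase, the change from B3LYP-D3(BJ)/def2-SVP to PBE0-D3(BJ)/def2-SVP//B3LYP-D3(BJ)/def2-SVP lowers the barrier, counted from the reactant at its lowest located minimum, by 3.6 kcal/mol. And the second? In electronic energy in the gas phase, the change from B3LYP-D3(BJ)/def2-SVP to PBE0-D3(BJ)/def2-TZVP//B3LYP-D3(BJ)/def2-SVP lowers the barrier, counted from the reactant at its lowest located minimum, by 1.8 kcal/mol.

Where does the step lead? You have two numbers for that as well. The path ends with a 5.9 kcal/mol reaction energy at B3LYP-D3(BJ)/def2-SVP in the gas phase, in electronic energy, between the minima at the two ends of the path. The step closes with a 5.3 kcal/mol reaction energy at ωB97M-V/def2-TZVP//B3LYP-D3(BJ)/def2-SVP in the gas phase, in electronic energy, between the minima at the two ends of the path.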